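Which bonds have to be made and broken in `COC(=O)[C:8](C#N)=[N+:7]=[N-:4].C[C:2]#[C:9]C(F)(F)F>>COC(=O)[C@@:8]1(C#N)[N:7]=[N:4][C:9](C(F)(F)F)=[C:2]1C`? None is cut outright; two are made, C8-C2 and N4-C9, each joining an atom of one molecule to an atom of the other.

The step drawn here, read from left to right, is a 1,3-dipolar cycloaddition of a diazo compound to an alkyne.

What does each molecule bring? In the diazo compound, C8 carries a methyl ester group and a cyano group. A double bond joins C8 to N7, which bears the formal positive charge, and N7 is joined in turn to the terminal N4, which bears the formal negative charge. In the alkyne, C2 and C9 are the two ends of the triple bond; C2 carries a methyl group and C9 a trifluoromethyl group.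

Which end meets which? C8 meets C2, the alkyne carbon with the methyl group, and N4 meets C9, the alkyne carbon with the trifluoromethyl group.

What becomes of the bonds already drawn between the reacting atoms? C8-N7 drops to a single bond, and C2-C9, a triple bond, becomes a double bond.

What is new in the product? It holds a ring of five atoms, C8, N7, N4, C9 and C2, and it carries no formal charge. C8 now bears four single bonds, to the ester carbon, the cyano carbon, N7 and C2. C2 now bears C8 and its methyl group, and C9 bears N4 and its trifluoromethyl group.

On geometries from B3LYP-D3(BJ)/def2-SVP throughout: electronic energies in the gas phase, with barriers from the complex of the two partners. The barrier of this step: 26.0 kcal/mol at B3LYP-D3(BJ)/def2-SVP; 25.9 kcal/mol at B3LYP-D3(BJ)/def2-TZVP; the move, -0.1 kcal/mol. Its class, 54 steps computed alike, has a median of +0.7 kcal/mol for that change, with eight of ten from 0.0 kcal/mol to +1.2 kcal/mol: this step lies under the lower end of that span. The class's median added to the barrier at B3LYP-D3(BJ)/def2-SVP estimates the barrier at B3LYP-D3(BJ)/def2-TZVP for a next step computed alike, 0.7 kcal/mol being the allowance: for eight of ten or more of the counted steps the allowance was enough. Taken as it is, this step's barrier at B3LYP-D3(BJ)/def2-SVP misses the one at B3LYP-D3(BJ)/def2-TZVP by 0.1 kcal/mol; the sum with the median, 26.7 kcal/mol, is 0.8 kcal/mol off, outside the allowance; for this one step adding the median widens the miss. This step belongs to the 54 steps counted.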